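`C[B:1](C)[O:4][CH:5]=[CH2:7].CO[C@H](C)[CH:3]=[O:6]`

What does this step do to its two molecules, atom by atom?

The ring of atoms in which the bonds change has six members, B1, O4, C5, C7, C3 and O6, and the reaction as drawn carries them all with their labels: `C[B:1](C)[O:4][CH:5]=[CH2:7].CO[C@H](C)[CH:3]=[O:6]>>CO[C@H](C)[C@@H:3]([CH2:7][CH:5]=[O:4])[O:6][B:1](C)C`. The step drawn here, read from left to right, is an aldol addition of a boron enolate to an aldehyde over a ring of six in which boron passes from the enolate's oxygen to the aldehyde's.

The enolate, `[CH2:7]=[CH:5][O:4][B:1](C)C`, holds a dimethylboron group on O4, and O4 stands on C5, the inner carbon of a vinyl group whose outer end is the methylene carbon C7. The aldehyde, `CO[C@H](C)[CH:3]=[O:6]`, has its carbonyl carbon C3 double-bonded to O6, and C3 bears a methoxyethyl group whose carbon next to C3 is a stereocentre. On the product side one molecule stands, `CO[C@H](C)[C@@H:3]([CH2:7][CH:5]=[O:4])[O:6][B:1](C)C`, an open chain with an aldehyde group at one end. Two bonds are new there: C7-C3 forms between the methylene carbon and the old carbonyl carbon, and B1-O6 forms between boron and the old carbonyl oxygen. One bond is gone: O4-B1 breaks. C5-O4 rises to a double bond, and C5 with O4 is the new aldehyde group. C7-C5 drops to a single bond, and C7 is now a methylene link between C5 and C3. O6-C3 drops to a single bond. C3 is a stereocentre in the product as drawn, beside the one of the methoxyethyl group.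

The level is B3LYP-D3(BJ)/def2-SVP in the gas phase, for geometries and harmonic frequencies too; the class is one in which two molecules become one; the two reaction energies told here are taken between the separate, relaxed molecules of the two sides, as the product side's energy less the reactant side's; ideal gases, 1 atm for each species, 298.15 K: so the free energies are defined; the entropy term is the step's change of entropy times minus the temperature, and entropy that is lost gives that term a plus sign. The electronic reaction energy of this step, -30.6 kcal/mol, becomes -14.2 kcal/mol in free energy: the correction amounts to +16.4 kcal/mol. +13.5 kcal/mol is the entropy term by itself: two freely moving molecules have become one, which trades translation and rotation for vibration; the remaining +2.9 kcal/mol of the correction comes from zero-point energy and thermal enthalpy. Over all 30,148 computed steps in which two molecules become one, whatever their class, none larger than 28 non-hydrogen atoms, the median of the corrections is +18.1 kcal/mol and four in five fall between +16.0 kcal/mol and +19.8 kcal/mol; so the rule by the count of molecules reads, for a step of no known class: its electronic reaction energy plus 18.1 kcal/mol, with 2.1 kcal/mol as the margin. That count is mostly of cycloadditions, though, and a whole class of any kind can lie outside its margin, often at about 15 kcal/mol. Within the class, over 70 counted steps, the correction has its median at +16.3 kcal/mol; +15.0 kcal/mol to +16.9 kcal/mol holds four of five; this step lies inside that range. Knowing the class sharpens the estimate: add 16.3 kcal/mol to the electronic reaction energy of a further step to reach the one in free energy, margin 1.3 kcal/mol, and at least four in five of the counted corrections lie that near the median; it is the correction's spread that the margin measures: how accurate the reaction energy is at this level is another matter. On this step the rule by the count of molecules gives -12.5 kcal/mol against -14.2 kcal/mol computed: 1.7 kcal/mol apart, inside the count's margin of 2.1 kcal/mol. With the class known, -30.6 kcal/mol plus 16.3 kcal/mol comes to -14.3 kcal/mol, which leaves 0.1 kcal/mol to the computed -14.2 kcal/mol, inside the class's margin of 1.3 kcal/mol; on this step the class's rule is the closer of the two.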